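Here is the reaction as drawn: `C/[CH:2]=[N+:6](/C)[O-:4].C/[N:5]=[CH:7]/CC(F)F>>C[C@@H:2]1[N:6](C)[O:4][C@H:7](CC(F)F)[N:5]1C`. As drawn, from left to right, this step is a 1,3-dipolar cycloaddition of a nitrone to an imine. Look at what sits on the reacting atoms. In the nitrone, C2 carries a methyl group and one hydrogen and is double-bonded to N6. N6 carries a methyl group of its own and O4, with the formal positive charge on N6 and the formal negative charge on O4. In the imine, N5 carries a methyl group and is double-bonded to C7. C7 carries one hydrogen and a side chain: a methylene group leading to a carbon with two fluorines on it. Two new bonds form: C2-N5 joins the nitrone's carbon to the imine's nitrogen, and O4-C7 joins the nitrone's oxygen to the imine's carbon. C2-N6 drops to a single bond, and N5-C7 drops to a single bond. The product ring runs from C2 through N6, O4, C7 and N5 back to C2. Neither N6 nor O4 bears a formal charge in the product, and C2 and C7 are both stereocentres there, each drawn with a set configuration. All barriers rest on electronic energies from B3LYP-D3(BJ)/def2-SVP; a barrier is counted from the separated molecules; the geometries are those optimised in the gas phase, and a solvent model enters by single-point energies on them. This step's barrier stands at 10.3 kcal/mol in a conductor-like polarizable continuum model of acetonitrile and at 9.7 kcal/mol in the SMD (solvation model based on density) continuum model of acetonitrile, a shift of -0.6 kcal/mol with the change of model. Looking at all 65 counted steps of this class, the median of the shifts is -1.1 kcal/mol, and -1.7 kcal/mol to -0.6 kcal/mol is the span of eight in ten; this step belongs to those counted and lies at the upper edge of that span. Should a further step of the class come up, take 1.1 kcal/mol off its barrier in the conductor-like model of acetonitrile to estimate the one in the SMD model of acetonitrile, plus or minus 0.6 kcal/mol, the farthest that the span runs from its median; no error of a continuum model is in that margin, only the spread of the shift; more than half of the median shift is margin here (0.6 kcal/mol of 1.1 kcal/mol): the direction carries to a further step, the size much less so. Worked through for this step, 10.3 kcal/mol less 1.1 kcal/mol equals 9.2 kcal/mol; in the SMD model of acetonitrile the calculation finds 9.7 kcal/mol, and that leaves 0.5 kcal/mol, inside the margin; the barrier in the conductor-like model of acetonitrile, left as it is, lies 0.6 kcal/mol from the value computed in the SMD model of acetonitrile.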